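`CC(C)(c1ccccc1F)[C:9]#[CH:1].C[S:3][OH:5]`

The bonds to be made are C9-H5 and C1-S3, and the bond to be broken is O5-H5, all three read from the labelled reaction `CC(C)(c1ccccc1F)[C:9]#[CH:1].C[S:3][OH:5]>>CC(C)(c1ccccc1F)/[CH:9]=[CH:1]/[S@@:3](C)=[O:5]`. The step drawn here, read from left to right, is a syn addition of a sulfenic acid to an alkyne over five centres, giving the vinyl sulfoxide. On the left stand two molecules. One, `[CH:1]#[C:9]C(C)(C)c1ccccc1F`, is an alkyne with a terminal carbon, C1, which carries one hydrogen, and an inner carbon, C9, which is bonded to a carbon bearing two methyl groups and an aryl ring. That ring is a phenyl ring with a fluorine atom ortho to the point of attachment. The other, `C[S:3][OH:5]`, is the sulfenic acid: a methyl group on S3, a single bond from S3 to O5, and H5 on O5. On the right stands one molecule, `C[S@@:3](=[O:5])/[CH:1]=[CH:9]/C(C)(C)c1ccccc1F`, the vinyl sulfoxide. H5 passes from O5 to C9, where the new C9-H5 bond forms. The new C1-S3 bond joins the two molecules at the terminal carbon. The C9-C1 triple bond of the alkyne is a double bond in the product. In the product, C1 carries S3 and its own hydrogen, and C9 carries the former H5 and the carbon with the methyl groups and the aryl ring. The sulfur-oxygen bond, single in the acid, is drawn double in the sulfoxide, and S3 bears the methyl group, O5 and C1 in one defined configuration as drawn. Across the double bond, S3 and the carbon with the two methyl groups are drawn trans, which places H5 and S3 cis.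

Both levels are run on one set of geometries, from B3LYP-D3(BJ)/def2-SVP; the comparison is of electronic energies in the gas phase; reaction energies are differences between the separate, relaxed molecules of the two sides. This step's reaction energy is -28.4 kcal/mol at M06-2X/def2-TZVP and -31.4 kcal/mol at ωB97M-V/def2-TZVP: a shift of -3.0 kcal/mol. Within the class, over 289 counted steps, the shift has a median of -2.9 kcal/mol, eight of ten from -3.4 kcal/mol to -2.6 kcal/mol; this step, one of those counted, lies inside that span. As to a further step of the class, the reaction energy at ωB97M-V/def2-TZVP is estimated as the one at M06-2X/def2-TZVP less 2.9 kcal/mol; 0.5 kcal/mol is the margin, that span's farthest reach from its median; that margin is on the change of level alone. Worked on this step, -28.4 kcal/mol less 2.9 kcal/mol makes -31.3 kcal/mol; the value computed at ωB97M-V/def2-TZVP is -31.4 kcal/mol; the difference, 0.1 kcal/mol, is inside the margin.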